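`C=C/[CH:5]=[N+:8](/C)[O-:4].COC[C:3]#[CH:1]`

Five atoms carry all the change in this step, and at the saddle point they form a ring of five: C5, N8 and O4 from one molecule, C3 and C1 from the other. The three-atom partner is `C=C/[CH:5]=[N+:8](/C)[O-:4]`. In it C5 is doubly bonded to a positively charged N8, N8 holds a methyl group and the negatively charged O4, and C5 also bears a vinyl group. The two-atom partner is `COC[C:3]#[CH:1]`, a terminal alkyne. C1 is its free end with a hydrogen, and C3 carries the methoxymethyl group.

Two bonds form. C5-C1 is a new bond between the two carbon ends, and O4-C3 closes between the oxygen and the substituted alkyne carbon. In the same step C5-N8 drops to a single bond. The triple bond of the alkyne is left as the double bond of the product `C=C[C@H:5]1[N:8](C)[O:4][C:3](COC)=[CH:1]1`, a heterocycle of five atoms in which the formal charges on nitrogen and oxygen are gone. The vinyl group on C5 stays as it was drawn.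

That is what the drawings tell. They are silent on the energy. How high is the hill between the two free molecules and the ring compound? How does the answer depend on the level chosen to evaluate it? A word on conventions comes before any figure: what follows is electronic energy at B3LYP-D3(BJ)/def2-SVP in the gas phase wherever nothing else is named, with each barrier counted from the separated molecules. The saddle point and the minima on both sides were optimised at that level, and every other level is a single point on those structures.

For the geometry's own level the calculation gives a barrier in electronic energy above the separated molecules at B3LYP-D3(BJ)/def2-SVP in the gas phase that comes to 9.0 kcal/mol. The ring closure comes with a reaction energy in electronic energy between the separate, relaxed molecules of the two sides at B3LYP-D3(BJ)/def2-SVP in the gas phase that comes to -44.3 kcal/mol.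

What does the dispersion term contribute here? With it left out, the same structures show a barrier in electronic energy above the separated molecules at B3LYP/def2-SVP//B3LYP-D3(BJ)/def2-SVP in the gas phase that comes to 16.1 kcal/mol. Put as a difference, at B3LYP-D3(BJ)/def2-SVP, in electronic energy, the D3(BJ) dispersion term lowers the barrier, counted from the separated molecules, by 7.1 kcal/mol.

Next the basis set is exchanged and the rest of the recipe kept. The result is a barrier in electronic energy above the separated molecules at B3LYP-D3(BJ)/6-31G(d)//B3LYP-D3(BJ)/def2-SVP in the gas phase that comes to 8.1 kcal/mol. Against the starting level, going from B3LYP-D3(BJ)/def2-SVP to B3LYP-D3(BJ)/6-31G(d)//B3LYP-D3(BJ)/def2-SVP, in electronic energy in the gas phase, moves the barrier, counted from the separated molecules, by 1.0 kcal/mol, which counts as about the same.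

Two further levels remain for the same structures. One of them yields a barrier in electronic energy above the separated molecules at M06-2X/def2-TZVP//B3LYP-D3(BJ)/def2-SVP in the gas phase that comes to 14.4 kcal/mol. Here going from B3LYP-D3(BJ)/def2-SVP to M06-2X/def2-TZVP//B3LYP-D3(BJ)/def2-SVP, in electronic energy in the gas phase, raises the barrier, counted from the separated molecules, by 5.4 kcal/mol. Its energy of reaction is a reaction energy in electronic energy between the separate, relaxed molecules of the two sides at M06-2X/def2-TZVP//B3LYP-D3(BJ)/def2-SVP in the gas phase that comes to -43.5 kcal/mol.

The other one returns a barrier in electronic energy above the separated molecules at ωB97X-D/def2-TZVP//B3LYP-D3(BJ)/def2-SVP in the gas phase that comes to 15.7 kcal/mol. For this level, going from B3LYP-D3(BJ)/def2-SVP to ωB97X-D/def2-TZVP//B3LYP-D3(BJ)/def2-SVP, in electronic energy in the gas phase, raises the barrier, counted from the separated molecules, by 6.7 kcal/mol.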